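`c1ccn(-c2ccsc2[CH:6]=[O:4])c1.[RuH2:1]<-1<-2(<-[P](C)(C)CC[NH:5]2CC[P]1(C)C)<-[C-]#[O+]`

Hydrides sit directly on Ru1, H1 among them, and the nitrogen N5 bonded to the metal carries the hydrogen H5: `c1ccn(-c2ccsc2[CH:6]=[O:4])c1.[RuH2:1]<-1<-2(<-[P](C)(C)CC[NH:5]2CC[P]1(C)C)<-[C-]#[O+]>>c1ccn(-c2ccsc2[CH2:6][O-:4])c1.[RuH+:1]<-1<-2(<-[C-]#[O+])<-[NH:5](CC[P]2(C)C)CC[P]1(C)C`. An arrow in the drawing is a bond whose two electrons come from the ligand. At the start Ru1 carries carbon monoxide and an amine pincer with two dimethylphosphino arms. The partner is an aldehyde, in which C6 carries O4 and stands on an aromatic ring holding sulfur, and the neighbouring position of that ring carries a further aromatic ring through its nitrogen. At the start the two drawn molecules make up a single complex. The step is the shift of a hydride from a pincer complex of ruthenium to a carbonyl group, as far as the ion pair. In the drawn end, C6 carries the former H1, O4 carries the negative charge, and Ru1 carries the positive charge and keeps its other hydride. OrbMol v2 (a neural network potential) produced both energies and geometries. By the drawing, C6-H1 forms, and Ru1-H1 breaks.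

The forecaster saw the structures, the type of step, the method and a remark on the start, and no number. The forecaster judged the Ru1-H1 bond weak and strongly hydridic, with H1 opposite another hydride, the strongest partner possible there, and it reasoned that the electron-rich dimethylphosphino arms added to this push while their small methyl groups left the approach open. It judged that carbon monoxide pulled back some density, but mistakenly held that this ligand helped on balance, by stabilising the cationic metal fragment as it formed, whereas a π acceptor stabilises the neutral dihydride more than the cation. It expected H5 on N5 to hydrogen-bond to O4, holding the aldehyde in place and increasingly stabilising the developing alkoxide, which it took as the thing that made charge separation affordable in isolation. It reasoned further that the ion pair stayed tight, with the negative charge on O4 kept beside that proton and the cation. It judged C6 somewhat less electrophilic than in a simple aromatic aldehyde, given the electron-rich sulfur ring attached to it, and it gave the neighbouring nitrogen ring, turned out of plane, only mild bulk and little electronic effect. Taking the hydrogen-bonded encounter pair as the reactant minimum, and counting the lost conjugation as a further cost, it expected a small barrier. It also expected a roughly thermoneutral to mildly uphill step, with charge separation offsetting the strong hydride donor, and from this it reasoned that the saddle point came slightly early to central, with C6-H1 still long and Ru1-H1 only modestly stretched.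

OrbMol v2 approximates ωB97M-V/def2-TZVPD; a small network taught at this level on similar steps corrected its electronic energies. The electronic energies include no zero-point energy, while a hydrogen moves in this step. Barriers are counted from the starting minimum, as gas-phase electronic energy. The hydride shift runs over a saddle point 3.5 kcal/mol above the start. A single conformer and arrangement of the partners was followed, and a lower one may exist. On the barrier the forecaster gave 6.5 kcal/mol, which is 3.0 kcal/mol too high. End minus start is -0.9 kcal/mol, too little to call one the lower.

The geometry of the moving hydride comes next. C6-H1 is 1.66 Å at the top of the barrier, and at the top of the barrier Ru1-H1 stands at 1.74 Å. On C6-H1 in the transition state the forecaster named 1.70 Å, which is 0.04 Å too long. For Ru1-H1 at the transition state the forecast came to 1.78 Å, 0.04 Å too long. The angle Ru1-H1-C6 is 142° at the top of the barrier. At the top of the barrier O4-C6 stands at 1.24 Å. The amine side of the complex holds its own contact with the aldehyde oxygen. O4···H5 measures 2.04 Å at the top of the barrier, and N5-H5 comes to 1.03 Å at the top of the barrier. The angle N5-H5-O4 is 144° at the top of the barrier. Ru1-N5 is 2.18 Å at the top of the barrier. The step ends at an ion pair, in which O4 is held by H5 on N5. At the end H1 still bridges to Ru1, although the drawing gives no bond. No bond lengths are given for the start and the end, as too few were checked.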